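`[Pd+:1]([c:6]1c(cc2c(c1)ncnc2N1CCN(CC1)/C(S)=N\Cc1ccccc1)[N+](=O)[O-])(<-[OH:5][B-:3](O)(O)[c:4]1cccs1)<-[P:2](C(C)C)(C(C)C)C(C)C`

Next to the metal sit a nitro-bearing quinazoline ring, held through C6, and the hydroxyl oxygen O5 of a thienyl boronate, whose boron B3 carries three hydroxyl groups, O5 among them, and the thiophene ring through C4. The step reads `[Pd+:1]([c:6]1c(cc2c(c1)ncnc2N1CCN(CC1)/C(S)=N\Cc1ccccc1)[N+](=O)[O-])(<-[OH:5][B-:3](O)(O)[c:4]1cccs1)<-[P:2](C(C)C)(C(C)C)C(C)C>>[Pd:1](<-[OH:5][B:3](O)O)(<-[P:2](C(C)C)(C(C)C)C(C)C)([c:4]1cccs1)[c:6]1cc2ncnc(c2cc1[N+](=O)[O-])N1CCN(CC1)/C(=N\Cc1ccccc1)S`. Both energies and geometries were obtained with OrbMol v2, which is a neural network potential. Pd1 carries triisopropylphosphine through P2. C4 already touches Pd1 at the start, though the drawing shows no bond between the two. Together Pd1, O5, B3 and C4 form a ring of four atoms. C4 leaves B3 for Pd1. What happens here is an aryl transfer from boron to palladium (a transmetalation).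

The forecaster, working blind from the drawing, saw a cationic palladium centre and a bridge through O5 that already held C4 against the metal, opposite the phosphine, and concluded that little reorganisation was needed. The electron-rich thienyl ipso carbon and the anionic boron made the bond from C4 to B3 a good nucleophile, and the nitro group beside the metal-bearing carbon made palladium more electrophilic. This pointed to a low barrier, spent mainly on pyramidalising C4 and tilting the ring as boron slid away. The strongly donating phosphine opposite was judged to weaken the forming bond somewhat, with charge neutralisation making up for it. Boron was expected to relax from tetrahedral to planar, leaving neutral boric acid weakly held through O5, opposite the aryl group. Forming a real metal-carbon bond and neutralising the zwitterionic charges looked clearly downhill in the gas phase. With a low barrier and a strongly exothermic step, the forecaster placed the saddle point early to middling, with the forming bond already fairly short from the initial contact and the breaking bond moderately stretched.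

The scale is gas-phase electronic energy, from the first minimum, save where noted. The calculation returns a barrier of 7.0 kcal/mol in electronic energy and a barrier of 6.4 kcal/mol in free energy at 298 K, low modes treated after Grimme. The barrier comes from a single starting conformer. For the barrier in electronic energy the guess, 7.0 kcal/mol, equals what was computed. The same saddle point also carries a barrier of 12.7 kcal/mol in electronic energy for the way back. The end of the step comes next. The second minimum sits 5.7 kcal/mol below the first in electronic energy. The free energy of the step at 298 K comes to -6.6 kcal/mol. The forecast of -17.0 kcal/mol for the end minus the start in electronic energy ended up 11.3 kcal/mol too low. The potential stands in for ωB97M-V/def2-TZVPD.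

The geometries begin at the metal. At the saddle point the four atoms on Pd1 pair off, C4 across from P2 and O5 across from C6. At the saddle point Pd1-C4 is 2.13 Å; it is 2.31 Å in the form it leaves and 2.03 Å in the form it reaches. For the forming bond at the transition state the guess came to 2.20 Å, 0.07 Å too long. C4-B3 is 1.66 Å in the form it leaves and 1.97 Å in the transition structure. The guess for the breaking bond at the saddle point, 1.85 Å, was 0.12 Å too short. Two other bonds on Pd1 follow. Pd1-C6 moves from 1.98 Å in the form it leaves to 1.98 Å at the saddle point and to 1.97 Å in the form it reaches. In the form it leaves Pd1-P2 is 2.27 Å, at the transition state 2.31 Å, in the form it reaches 2.37 Å. Two angles at Pd1 complete the picture. In the form it leaves the angle C6-Pd1-O5 is 174°, at the saddle point 170°, in the form it reaches 169°. The angle C6-Pd1-C4 reads 91° at the saddle, against 104° in the form it leaves and 84° in the form it reaches. The earlier and later steps of the cycle were not computed.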